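Start with what is drawn. The first partner, `N#C[C:2]#[N+:8][O-:4]`, is a linear chain: a cyano group sits on C2, C2 is triply bonded to N8, and N8 carries the positive formal charge while its neighbour O4 carries the negative one. The second partner, `CC[C:6]#[C:9]C(=O)OC`, is an alkyne with an ethyl group on C6 and a methyl ester group on C9. In the product `CC[c:6]1[o:4][n:8][c:2](C#N)[c:9]1C(=O)OC` the C2-C9 bond is new and the O4-C6 bond is new. The product ring has five members, with the ester next to the cyano-bearing carbon and the ethyl group next to the ring oxygen.

From the structures alone, the forecaster mistook C9 for the end of the alkyne that the ester makes electrophilic, which is in fact the far carbon C6, and reasoned that the dipole carbon would pair with C9. The forecaster argued that the cyano group turns the dipole into a stronger electrophile, which should suit an already electron-poor alkyne less well. It reasoned also that the dipole is small and unhindered, and that a linear alkyne would have to bend on the way up. On balance the forecaster expected a barrier in the middle of the range it thought usual for such additions. For the reaction energy, the forecaster reasoned that two pi bonds would be traded for two sigma bonds in a stabilised ring, so the release of energy should be large.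

Before any figure, the convention: energies are given in electronic energy at ωB97M-V/def2-TZVP//B3LYP-D3(BJ)/def2-SVP in the gas phase, unless something else is named, and a barrier is counted from the separated molecules. For the climb to the saddle point, whose reacting atoms form a ring of five, the calculation gives a barrier of 12.0 kcal/mol in electronic energy above the separated molecules at ωB97M-V/def2-TZVP//B3LYP-D3(BJ)/def2-SVP in the gas phase. On this height, the blind forecast of 13.0 kcal/mol for the barrier in electronic energy above the separated molecules at ωB97M-V/def2-TZVP//B3LYP-D3(BJ)/def2-SVP in the gas phase came out 1.0 kcal/mol too high, which counts as a hit. The blind forecast of -70.0 kcal/mol for the reaction energy in electronic energy between the separate, relaxed molecules of the two sides at ωB97M-V/def2-TZVP//B3LYP-D3(BJ)/def2-SVP in the gas phase came out 23.1 kcal/mol too high.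

That figure depends on where the count starts. The two partners can first settle into a complex, and from that starting point the same saddle point shows a barrier of 17.7 kcal/mol in electronic energy above the complex of the two partners at ωB97M-V/def2-TZVP//B3LYP-D3(BJ)/def2-SVP in the gas phase. At the level of the geometry itself, counted from the complex of the two partners the barrier in electronic energy at B3LYP-D3(BJ)/def2-SVP in the gas phase is 7.8 kcal/mol higher than counted from the separated molecules. One caution: in a basis of this size each partner borrows the other's basis functions once the two are close, which lowers the complex and the transition state by a few kcal/mol against the separated molecules (basis-set superposition).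

Next comes the choice of method on unchanged geometries: on the geometries optimised at B3LYP-D3(BJ)/def2-SVP, the saddle point's and those of the minima on both sides, the barrier in electronic energy above the separated molecules in the gas phase comes to 9.0 kcal/mol at B3LYP-D3(BJ)/def2-SVP, 6.8 kcal/mol at B3LYP-D3(BJ)/6-31G(d), 15.5 kcal/mol at M06-2X/def2-TZVP, 15.1 kcal/mol at ωB97X-D/def2-TZVP and 12.0 kcal/mol at ωB97M-V/def2-TZVP. Against the geometry's own level, in electronic energy in the gas phase, the change from B3LYP-D3(BJ)/def2-SVP to M06-2X/def2-TZVP//B3LYP-D3(BJ)/def2-SVP raises the barrier, counted from the separated molecules, by 6.5 kcal/mol. Likewise, in electronic energy in the gas phase, the change from B3LYP-D3(BJ)/def2-SVP to ωB97X-D/def2-TZVP//B3LYP-D3(BJ)/def2-SVP raises the barrier, counted from the separated molecules, by 6.1 kcal/mol. With the other small basis, in electronic energy in the gas phase, the change from B3LYP-D3(BJ)/def2-SVP to B3LYP-D3(BJ)/6-31G(d)//B3LYP-D3(BJ)/def2-SVP lowers the barrier, counted from the separated molecules, by 2.2 kcal/mol.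

What remains is the surrounding medium. For the polar solvent, going from the gas phase to the SMD (solvation model based on density) continuum model of acetonitrile at B3LYP-D3(BJ)/def2-SVP, in electronic energy, raises the barrier, counted from the separated molecules, by 2.7 kcal/mol. For the hydrocarbon solvent, going from the gas phase to the SMD (solvation model based on density) continuum model of toluene at B3LYP-D3(BJ)/def2-SVP, in electronic energy, raises the barrier, counted from the separated molecules, by 2.2 kcal/mol.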